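In `C[N:1]1C[CH:9](C)[O:6][CH:3]1C>>C[CH:3]=[O:6].C[N:1]1C[CH:9]1C`, methyl groups sit on N1, C3 and C9, and each of these three reacting atoms belongs to the ring of the reactant. In this step a carbon-nitrogen bond forms, a carbon-nitrogen bond breaks, a carbon-oxygen bond breaks and a carbon-oxygen single bond becomes a double bond; the steps of its class, steps that start from one molecule, taken from two public data sets and computed anew, all share this pattern of bonds between the same elements. The sorting looks at the changing bonds and at which of them share an atom, at nothing beyond in the molecule; the members hold up to 10 non-hydrogen atoms. The reactant `C[CH:9]1C[N:1](C)[CH:3](C)[O:6]1` is an oxazolidine, a saturated five-membered ring of N1, a methylene carbon, C9, O6 and C3. N1 is a tertiary amine nitrogen, bonded to its methyl group, to the methylene carbon and to C3. C3 lies between N1 and O6 and carries one hydrogen beside its methyl group. C9 lies between the methylene carbon and O6 and also carries one hydrogen and a methyl group. O6 is the ring oxygen, bonded to C3 and C9. C3-N1 breaks and C9-O6 breaks, and the five-membered ring divides into a piece of C3 and O6 and a piece of N1, the methylene carbon and C9. In the same step C9-N1 forms and C3-O6 rises to a double bond. The new ring in the aziridine `C[CH:9]1C[N:1]1C` has three members: N1, the methylene carbon and C9, with C9 now bearing N1 in place of O6. The second product, acetaldehyde `C[CH:3]=[O:6]`, has C3 bearing a methyl group, a hydrogen and a double bond to O6. The two barriers are taken from the minimum at the reactant end of the path; one level serves throughout, B3LYP-D3(BJ)/def2-SVP in the gas phase, for geometries and harmonic frequencies too; in this class one molecule passes through the saddle point. Zero-point energy is what a molecule's vibrations keep at absolute zero; a barrier takes in its change from starting point to saddle point. This step has an electronic barrier of 73.3 kcal/mol; with zero-point energy it stands at 69.2 kcal/mol: a correction of -4.1 kcal/mol. 123 steps counted for the class: a median correction of -1.9 kcal/mol, four in five between -2.9 kcal/mol and -1.2 kcal/mol; this step's correction lies under that range. A margin of 1.0 kcal/mol around the electronic barrier less 1.9 kcal/mol took in at least four in five of these steps: keep it for a further step. Tried on this step: 73.3 kcal/mol with 1.9 kcal/mol taken off comes to 71.4 kcal/mol; the calculation gives 69.2 kcal/mol: 2.2 kcal/mol off, outside the margin.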